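`N#Cc1cccc(-c2ccccc2[C:5]2=[CH:9][C:2](=[O:8])[C:7](=[O:1])[O:10]2)c1`

O10-C7 and C7-C2 are the two bonds that have to break in `N#Cc1cccc(-c2ccccc2[C:5]2=[CH:9][C:2](=[O:8])[C:7](=[O:1])[O:10]2)c1>>N#Cc1cccc(-c2ccccc2[C:5]([CH:9]=[C:2]=[O:8])=[O:10])c1.[C-:7]#[O+:1]`, and none has to form.

As drawn, from left to right, this step is a loss of carbon monoxide from a furan-2,3-dione to an alpha-oxoketene.

The reactant `N#Cc1cccc(-c2ccccc2[C:5]2=[CH:9][C:2](=[O:8])[C:7](=[O:1])[O:10]2)c1` holds a five-membered ring of O10, C7, C2, C9 and C5. O10 is the ring oxygen, bonded to C5 and to C7. C7 carries O1 as a carbonyl group and is bonded to C2, the carbon of a second carbonyl group, whose oxygen is O8. C2 is also bonded to C9, which bears one hydrogen and stands in a double bond to C5. C5 bears a benzene ring; at the carbon ortho to that attachment, this ring carries a second benzene ring, whose cyano group stands meta to the bond between the two rings.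

Both breaking bonds end at C7, which departs with O1 as the diatomic product `[C-:7]#[O+:1]`, drawn with a negative formal charge on C7 and a positive one on O1. C7-O1 rises to a triple bond. The other product, `N#Cc1cccc(-c2ccccc2[C:5](=[O:10])[CH:9]=[C:2]=[O:8])c1`, is an open chain in which O10 is the ketone oxygen on C5. O10-C5 rises to a double bond, C9-C5 drops to a single bond, and C2-C9 rises to a double bond. C2, with its double bonds to C9 and O8, is the ketene carbon, and C9 links it to the ketone carbon C5.

The zero of every barrier is the reactant at its lowest located minimum; all barriers rest on electronic energies from B3LYP-D3(BJ)/def2-SVP; every structure stays as optimised in the gas phase; a solvent model changes the energy alone. The barrier of this step is 31.4 kcal/mol in a conductor-like polarizable continuum model of acetonitrile, 32.4 kcal/mol in the SMD (solvation model based on density) continuum model of acetonitrile: the change of model shifts the barrier by +1.0 kcal/mol. Among the steps counted for the class, 368 in all, this change of model moves the barrier by +1.2 kcal/mol in the median; +0.9 kcal/mol to +1.5 kcal/mol covers eight of ten steps; this step belongs to those counted and lies within that span. Should a further step of the class come up, to get the barrier in the SMD model of acetonitrile, add 1.2 kcal/mol to the one in the conductor-like model of acetonitrile, plus or minus 0.3 kcal/mol, the span's greatest distance from the median; that margin is on the change of model alone. For the step at hand, 31.4 kcal/mol plus 1.2 kcal/mol gives 32.6 kcal/mol, beside 32.4 kcal/mol computed in the SMD model of acetonitrile, and that leaves 0.2 kcal/mol, inside the margin; the barrier in the conductor-like model of acetonitrile, left as it is, lies 1.0 kcal/mol from the value computed in the SMD model of acetonitrile.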